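`[NH:1]1[CH2:5][CH2:6][CH:2]([c:8]2cc(nc(c2C#N)N)-c2c(cccc2O)OCCC)[CH2:7][CH2:4]1`

A cyano group and a ring hydrogen flank C8 of a pyridine ring, and C8 carries a piperidine through its C2. Further round the pyridine, an amino group stands beside the cyano group, and a phenyl ring sits beside the ring nitrogen, with hydroxy and propoxy groups on the two carbons next to its link. The molecule is `[NH:1]1[CH2:5][CH2:6][CH:2]([c:8]2cc(nc(c2C#N)N)-c2c(cccc2O)OCCC)[CH2:7][CH2:4]1`.

What happens here is a piperidine ring moving out of its chair. The moving part is the ring C6-C5-N1-C4-C7-C2, where C2 lies opposite N1, and C5 and C4 flank N1. N1 carries H1, and C2 carries the pyridine through C8. The origin of the geometries and energies is the neural network potential OrbMol v2.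

The drawing leaves several questions open. Which way do H1 and C8 point from the ring? What shape does the ring reach? Does N1 keep its geometry along the path? How deep is the pucker at each point? Does the link C8-C2 stay still while the ring folds?

In the chair, H1 on N1 is axial and C8 on C2 is equatorial. The two minima are a chair and a twist-boat. The total of the bond angles around N1 is about 330° in the chair, 331° at the transition state and about 330° in the twist-boat. The total pucker of the ring moves from 0.55 Å through 0.54 Å in the transition structure to 0.73 Å. C8-C2 turns as well on the way.

The potential mimics ωB97M-V in def2-TZVPD. What does the path cost, and how high does the barrier lie? Counting starts at the first minimum, in gas-phase electronic energy. The ring needs a climb of 10.9 kcal/mol to the saddle point. One starting conformer stands behind the barrier. The second minimum sits 3.9 kcal/mol above the first. The twist-boat faces a barrier of 7.0 kcal/mol for the way back. The step ends short of the opposite chair, which was left out.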